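Notes to self: read what sits on the reacting atoms straight off the drawing, `CC(=O)[N-:2][N+:6](C)=[CH2:5].FC(F)(F)[C:8]#[CH:1]>>CC(=O)[N:2]1[N:6](C)[CH2:5][CH:1]=[C:8]1C(F)(F)F`. The step drawn here, read from left to right, is a 1,3-dipolar cycloaddition of an azomethine imine to an alkyne.

The dipole is `CC(=O)[N-:2][N+:6](C)=[CH2:5]`. N2 carries an acetyl group and the formal negative charge. Its neighbour N6 carries a methyl group and the formal positive charge, and N6 is double-bonded to C5. C5 is a methylene end with two hydrogens and no other substituent. So the three-atom unit runs N2, N6, C5, with the acetyl group directly on one terminus and plain hydrogens on the other.

The other partner is `FC(F)(F)[C:8]#[CH:1]`, a terminal alkyne. C8 carries the trifluoromethyl group and C1 carries one hydrogen. These two carbons share the triple bond, and each has just that one substituent.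

Now the bond changes. Two bonds form, and they join the termini of the three-atom unit to the two alkyne carbons. C5-C1 forms between the methylene end and the hydrogen-bearing alkyne carbon. N2-C8 forms between the acetyl-bearing nitrogen and the carbon with the trifluoromethyl group. C5-N6 drops to a single bond. C1-C8 drops to a double bond. Every atom of both reactants stays in the one product, and nothing leaves.

The product `CC(=O)[N:2]1[C:8](C(F)(F)F)=[CH:1][CH2:5][N:6]1C` holds a new five-membered ring with two neighbouring nitrogens and one carbon-carbon double bond. On that double bond, C8 bears the trifluoromethyl group and C1 its hydrogen. C5 is now a ring methylene. N2 and N6 are formally neutral, with the acetyl group on N2 and the methyl group on N6.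

Both barriers count from the separated molecules, at B3LYP-D3(BJ)/def2-SVP, with geometries and harmonic frequencies of that level, as ideal gases at 298.15 K and 1 atm each; in this class two molecules meet at the saddle point. The Gibbs free energy of activation is the electronic barrier plus the changes in zero-point energy and thermal enthalpy, plus the entropy term, which is minus the temperature times the change in entropy. A correction of +13.5 kcal/mol leads from 4.0 kcal/mol in electronic energy to 17.5 kcal/mol in free energy. Two molecules become one unit at the saddle point, so free motion turns into vibration: the entropy term alone comes to +12.9 kcal/mol. 54 reactions of the class are counted: their median correction is +13.2 kcal/mol, and four of five run from +11.7 kcal/mol to +15.0 kcal/mol; here it lies inside that range. What to try on a further reaction of the class: add 13.2 kcal/mol, allow a margin of 1.8 kcal/mol; at least four cases in five stayed inside that. Here: 17.2 kcal/mol by the sum, 17.5 kcal/mol by the calculation: 0.3 kcal/mol apart, inside the margin.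

How often such an estimate holds was counted on some computed cases of the class; for further cases it may hold less often.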